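A: What happens to the atoms in this step, and how high is its barrier?

B: The groups at the reacting atoms can be read straight from the drawing: `Br[c:6]1o[cH:2][cH:9][cH:5]1.N#C[C:3]#[CH:7]>>N#C[C:3]1=[CH:7][C@H:2]2O[C@:6]1(Br)[CH:5]=[CH:9]2`. As drawn, from left to right, this step is a Diels-Alder reaction with an alkyne as the dienophile.

Take the furan first. In `Br[c:6]1[cH:5][cH:9][cH:2]o1`, C6 carries the bromine atom and is bonded to the ring oxygen. C2, the other carbon bonded to that oxygen, carries a hydrogen. C5 and C9 lie between them, each with a hydrogen of its own, and the ring is drawn with double bonds at C6-C5 and C9-C2. Now the partner. In `[CH:7]#[C:3]C#N`, C3 and C7 are joined by a triple bond: C3 carries the cyano group and C7 carries a hydrogen.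

Two bonds form, both between the two molecules. C6-C3 forms, joining the carbon with the bromine atom to the carbon with the cyano group. C2-C7 forms, joining the two carbons that each carry a hydrogen. At the saddle point, C6, C3, C7, C2, C9 and C5 form a ring of six atoms. Within the furan, C6-C5 drops to a single bond, C9-C2 drops to a single bond, and C5-C9 rises to a double bond. The triple bond C3-C7 becomes a double bond.

The product has a new six-membered carbon ring, and the old furan oxygen bridges C6 and C2. C6 now bears the bromine atom and the oxygen at one bridgehead, C2 bears its hydrogen and the oxygen at the other, and the cyano group stays on C3.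

Gas phase, electronic energies, barriers from the separated molecules; the geometries come from B3LYP-D3(BJ)/def2-SVP. At B3LYP-D3(BJ)/def2-SVP this step's barrier is 16.8 kcal/mol, at B3LYP-D3(BJ)/def2-TZVP 19.2 kcal/mol: a move by +2.4 kcal/mol. That move has a median of +2.5 kcal/mol in its class (78 steps computed alike) and runs from +1.6 kcal/mol to +3.1 kcal/mol in eight of ten: this step lies inside that span. Add the class's median to a barrier at B3LYP-D3(BJ)/def2-SVP: in eight of ten or more of these steps the sum lay within 0.9 kcal/mol of the barrier at B3LYP-D3(BJ)/def2-TZVP; on a next step of the class allow for as much. For this step the sum is 19.3 kcal/mol and the barrier at B3LYP-D3(BJ)/def2-TZVP 19.2 kcal/mol: 0.1 kcal/mol apart, within the allowance.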